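`N#Cc1cccc([C:2]#[N+:6][O-:7])c1.C/[CH:9]=[CH:3]\C=O`

Two bonds have to be made, C2-C3 and O7-C9, in the step `N#Cc1cccc([C:2]#[N+:6][O-:7])c1.C/[CH:9]=[CH:3]\C=O>>C[C@@H:9]1[O:7][N:6]=[C:2](c2cccc(C#N)c2)[C@@H:3]1C=O`. As drawn, from left to right, this step is a 1,3-dipolar cycloaddition of a nitrile oxide to an alkene. The left-hand partner is a benzene ring with two groups in a meta relation, a cyano group and the chain C2, N6, O7. C2 is joined to the ring and triple-bonded to N6; N6 carries a formal positive charge and O7 a formal negative one. The other partner has C3 and C9 joined by a double bond, with a methyl group on C9 and a formyl group on C3, both drawn on the same side of that double bond. The drawn product holds a five-membered ring. Its ring atoms run C9, O7, N6, C2, C3. C3-C9 drops to a single bond. C2-N6 is drawn triple on the left and double on the right, and N6-O7 is drawn single on both sides. The aryl group stands on C2 in the product, the formyl group on C3 and the methyl group on C9.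

Throughout what comes next, the level is B3LYP-D3(BJ)/def2-SVP in the gas phase, the energies are given in electronic energy and a barrier is counted from the complex of the two partners, unless something else is named. By bond order is meant the Wiberg bond order in the IAO basis, by charge the IAO charge. The path runs in one stage. The atoms to look at are C2 and C3 on one side, O7 and C9 on the other. For these two pairs, the point at 25% of the stretch of the path in which the bonds change has an electronic energy at B3LYP-D3(BJ)/def2-SVP in the gas phase of 13.7 kcal/mol above the complex of the two partners, with 2.43 Å for C2-C3 (bond order 0.14), 2.31 Å for O7-C9 (0.15).

Where along this stretch does the transition state lie? The transition state lies at 39% of the stretch of the path in which the bonds change. The reacting atoms form a ring of five atoms at this saddle point. The carbonyl group on C3 is s-trans there, its oxygen on the side of its bond to C3 away from the double bond C3-C9.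

How high does the transition state stand? The optimised structure has a barrier of 15.5 kcal/mol above the complex of the two partners, in electronic energy at B3LYP-D3(BJ)/def2-SVP in the gas phase. Beside that figure stands a barrier of 17.5 kcal/mol above the complex of the two partners, in electronic energy at ωB97M-V/def2-TZVP//B3LYP-D3(BJ)/def2-SVP in the gas phase.

How far have the two forming bonds come at the transition state? Early or late is judged here by the bond orders: on average the two forming bonds have come 29% of their way at the transition state (early under 40%, late over 60%), which makes it early; the place on the way, in per cent of the stretch, is a second measure.

Do C2-C3 and O7-C9 change together, or one after the other? Along the path C2-C3 and O7-C9 change together.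

Beyond the transition state, the pairs to look at are again C2 with C3 and O7 with C9. Here, the point at 49% of the stretch of the path in which the bonds change has an electronic energy at B3LYP-D3(BJ)/def2-SVP in the gas phase of 14.3 kcal/mol above the complex of the two partners, with 2.16 Å for C2-C3 (bond order 0.41), 2.07 Å for O7-C9 (0.38). The path goes on beyond the point at 49% of that stretch: the energy there is still 45.2 kcal/mol above the minimum at the product end of the path. The calculation gives a -30.9 kcal/mol reaction energy between the minima at the two ends of the path, in electronic energy at B3LYP-D3(BJ)/def2-SVP in the gas phase. On the same geometries the more reliable ωB97M-V/def2-TZVP gives this step a reaction energy of -41.1 kcal/mol.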